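Notes to self, structures before anything else: `Fc1cccc([C:5]#[N+:6][O-:3])c1.CC(=O)[C:9]#[CH:8]>>CC(=O)[c:9]1[o:3][n:6][c:5](-c2cccc(F)c2)[cH:8]1`.

As drawn, from left to right, this step is a 1,3-dipolar cycloaddition of a nitrile oxide to an alkyne.

Groups at the reacting atoms, as drawn. On the left stands `[O-:3][N+:6]#[C:5]c1cccc(F)c1`, the nitrile oxide. Its carbon, C5, carries an aryl ring with a fluorine meta to the point of attachment, and C5-N6 is drawn as a triple bond. N6 has the formal plus charge, and O3, the terminal oxygen, has the formal minus charge. Its partner is `[CH:8]#[C:9]C(C)=O`, a terminal alkyne with two different ends: C8 bears a hydrogen and C9 bears an acetyl group.

On the right stands one molecule, `CC(=O)[c:9]1[cH:8][c:5](-c2cccc(F)c2)[n:6][o:3]1`, an isoxazole. The five-membered ring is built from a three-atom unit of the nitrile oxide, C5, N6 and O3, and a two-atom unit of the alkyne, C8 and C9.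

Two bonds are new on the product side. C5-C8 joins the nitrile oxide carbon to the hydrogen-bearing end of the alkyne, and O3-C9 joins the oxygen to the acetyl-bearing end. The opposite orientation, with O3 on C8, is not the one drawn here. No bond of either reactant is gone on the product side. C5-N6 and C8-C9, both triple on the left, are ring bonds on the right. The product is drawn with no formal charges.

Everything here is at B3LYP-D3(BJ)/def2-SVP in the gas phase, the geometries and harmonic frequencies too; each reaction energy is the difference between the separate, relaxed molecules of the two sides: what the product side has, less what the reactant side has; in this class two molecules become one.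

This step has an electronic reaction energy of -85.4 kcal/mol; with zero-point energy it stands at -80.8 kcal/mol: a correction of +4.6 kcal/mol.

The correction is a change in zero-point energy, the energy that every vibration keeps even at absolute zero: one molecule made from two has more vibrations than the two had together.

Class aside, over 22,029 computed steps in which two molecules become one, none larger than 28 non-hydrogen atoms, the median of the corrections is +4.5 kcal/mol and four in five fall between +3.4 kcal/mol and +5.6 kcal/mol; for a step whose class is not counted, that gives: electronic reaction energy plus 4.5 kcal/mol, margin 1.1 kcal/mol. That margin comes from the classes counted, most of them cycloadditions, and holds less often outside them.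

The 231 steps counted for this class have their median correction at +4.7 kcal/mol, and four in five of the corrections lie between +3.9 kcal/mol and +5.1 kcal/mol; the step told here stands inside that range.

With the class known, add 4.7 kcal/mol to a further step's electronic reaction energy to get the one with zero-point energy, with a margin of 0.8 kcal/mol, as far as that range reaches from the median; such a margin covers the correction alone and says nothing of how accurate either reaction energy is.

On this step, by the count of molecules alone, -85.4 kcal/mol plus 4.5 kcal/mol gives -80.9 kcal/mol, 0.1 kcal/mol from the computed -80.8 kcal/mol: inside the count's margin of 1.1 kcal/mol.

The class's rule on this step: -85.4 kcal/mol plus 4.7 kcal/mol gives -80.7 kcal/mol, 0.1 kcal/mol from the computed -80.8 kcal/mol, inside the class's margin of 0.8 kcal/mol; the two estimates are equally close.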